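`[H]/N=[CH:1]\[N:2](C)O[C:3](C)=[O:9]`

The ring of four atoms in which the bonds change, at the saddle point of this step, is made up of C1, N2, C3 and O9: `[H]/N=[CH:1]\[N:2](C)O[C:3](C)=[O:9]>>[H]/N=[CH:1]\[O:9][C@@:3]1(C)O[N:2]1C`. The bonds that change in this step: a carbon-nitrogen bond forms, a carbon-oxygen bond forms, a carbon-nitrogen bond breaks and a carbon-oxygen double bond becomes a single bond; the members of its class, steps that start from one molecule, drawn from two public data sets and recomputed here, share this pattern. Of a structure only the changing bonds, and which of them have an atom in common, decide on membership; 9 non-hydrogen atoms is the largest member's size. The reactant is an open chain. C1 carries one hydrogen, a double bond to an imine nitrogen that bears a hydrogen of its own, and a single bond to N2. N2 has three single bonds: to C1, to a methyl group and to an oxygen. That oxygen joins N2 to C3, the carbon of an acetyl group, which makes the end of the chain an ester; C3 bears a methyl group and the double bond to the carbonyl oxygen O9. In the step, N2-C1 breaks and N2-C3 forms, while C1-O9 forms and C3-O9 drops to a single bond. The product is built on a new three-membered ring of C3, N2 and the former ester oxygen. C3 now bears that oxygen, N2, O9 and its methyl group, all by single bonds, and O9 bridges C3 and C1, which keeps the imine double bond. B3LYP-D3(BJ)/def2-SVP, gas phase, for energies, geometries and harmonic frequencies alike; in this class one molecule passes through the saddle point, and both barriers count from the minimum at the reactant end of the path. The zero-point energy is the vibrational energy left at absolute zero; the saddle point's share less the starting point's is added to the electronic barrier. This step's barrier: 67.1 kcal/mol in electronic energy, 65.1 kcal/mol with zero-point energy; the correction is -2.0 kcal/mol. Four in five of 104 counted steps of the class show a correction from -3.2 kcal/mol to -0.8 kcal/mol, median -1.8 kcal/mol; this step's correction lies inside that range. To estimate a further step of this class, take 1.8 kcal/mol off its electronic barrier and expect to be within 1.4 kcal/mol, as for at least four in five counted steps. Checked on this step itself: 65.3 kcal/mol from the rule, 65.1 kcal/mol from the calculation, a distance of 0.2 kcal/mol, inside the margin.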